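Student: If I swap the chlorine on the diene for a methyl group, what happens to the barrier of this cycloaddition?

Tutor: Begin with the drawings. The chloro member is `Cl[C:5]1=[CH:2][CH:8]=[CH:4]C1.N#C[C:7]#[C:3]C#N>>N#C[C:7]1=[C:3](C#N)[C@@H:4]2C[C@@:5]1(Cl)[CH:2]=[CH:8]2` and the methyl member is `C[C:5]1=[CH:2][CH:8]=[CH:4]C1.N#C[C:7]#[C:3]C#N>>C[C@@:5]12C[C@@H:4]([CH:8]=[CH:2]1)[C:3](C#N)=[C:7]2C#N`. In both, a five-membered ring with two double bonds meets an alkyne that carries a cyano group at each end. The new bonds are C5-C7 and C4-C3, and the reacting atoms form a ring of six atoms at the transition state. The varied group sits directly on C5, an atom that gains a bond. C4, the other end of the diene, bears only hydrogen in both members.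

Before any number, consider a forecast made from the structures alone. The forecaster reasoned that the two cyano groups make the alkyne a strong taker of electrons, so that the barrier would depend on how readily the diene gives them. It thought a methyl group on C5 would act as a mild donor. It thought chlorine would pull density out of the ring by induction, with its lone pairs expected to give back only part. The forecaster expected the two groups to differ little in size. It therefore expected the methyl member to have the lower barrier, by a moderate margin.

A word on conventions: unless something else is named, an energy here is an electronic energy at ωB97M-V/def2-TZVP on geometries from B3LYP-D3(BJ)/def2-SVP in the gas phase, and a barrier is counted from the separated molecules. On the direction, the blind forecast that the methyl member would have the lower barrier holds: the barrier in electronic energy above the separated molecules at ωB97M-V/def2-TZVP//B3LYP-D3(BJ)/def2-SVP in the gas phase for the methyl member, 8.3 kcal/mol, is lower than that for the chloro member, 11.7 kcal/mol. As for the size of the difference, the blind forecast of 2.5 kcal/mol for the gap by which the methyl member would lie below the other, both barriers taken in electronic energy above the separated molecules at ωB97M-V/def2-TZVP//B3LYP-D3(BJ)/def2-SVP in the gas phase, came out 0.9 kcal/mol too small, which counts as a hit. In the calculation the barrier in electronic energy above the separated molecules at ωB97M-V/def2-TZVP//B3LYP-D3(BJ)/def2-SVP in the gas phase of the chloro member lies 3.4 kcal/mol above that of the methyl member.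

Now the transition states. The group stands on C5. The bond to ask about next is C5-C7, beside its partner C4-C3. For chloro, C5-C7 at the transition state of the chloro member, 2.39 Å, is longer than C4-C3, 2.14 Å. For methyl, C5-C7 at the transition state of the methyl member, 2.39 Å, is longer than C4-C3, 2.17 Å. For the charges, the bond orders are of Wiberg's kind, in the IAO basis and the charges are IAO charges, at B3LYP-D3(BJ)/def2-SVP. On the substituted carbon, the charge on C5 at the transition state of the methyl member, 0.07 e, is more positive than that at the transition state of the chloro member, 0.01 e. Elsewhere, the two members are about the same in the C5-C7 distance, the charge on C4, the charge on C7 and the charge on C3, all at the transition state. On the position along the path, the transition state is early in both members. At the end of the step, the reaction energy in electronic energy between the separate, relaxed molecules of the two sides at ωB97M-V/def2-TZVP//B3LYP-D3(BJ)/def2-SVP in the gas phase for the chloro member, -42.8 kcal/mol, is higher than that for the methyl member, -45.6 kcal/mol. With the geometry's own method, the barrier in electronic energy above the separated molecules at B3LYP-D3(BJ)/def2-SVP in the gas phase for the methyl member, 4.4 kcal/mol, is lower than that for the chloro member, 7.2 kcal/mol.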